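The forecaster had before it two drawn structures. One was the reactant `C=C/C=C\[C@@H](C)C(C)C`. The other was the product `C/C=C\C=C(/C)C(C)C`. The list of bonds that change was given to it as well. No energy, no length and no bond order of the calculation was available to it.

What do the structures themselves say? In the labelled reaction `CC(C)[C@H:6](C)/[CH:8]=[CH:7]\[CH:2]=[CH2:4]>>CC(C)/[C:6](C)=[CH:8]/[CH:7]=[CH:2]\[CH3:4]`, H6 sits on C6, a carbon that also carries a methyl group and an isopropyl group. C6 is joined to C8, and the chain runs on through C7 and C2 to the methylene end C4. H6-C6 breaks and H6-C4 forms. C6-C8 rises to a double bond and C8-C7 drops to a single bond. C7-C2 rises to a double bond and C2-C4 drops to a single bond. The hydrogen thus passes from one end of a chain of five carbons to the other, and the two double bonds each move by one position.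

How high would the barrier be? The forecaster pictured a closed cyclic array of H6 and the five carbons. It reasoned that holding the chain in this array should cost free energy. The forecaster argued that the two alkyl groups on C6 should weaken the bond to H6 and should steady the character developing at C6. The forecaster thought that the richer alkyl substitution of the product's double bonds would likewise bring the barrier down. Against this the forecaster assumed that a hydrogen shift of this kind would be a demanding process from the outset.

Where would the hydrogen stand at the saddle point? The forecaster judged that the step should release energy, so that H6 might stay somewhat closer to C6 than to C4. It reasoned also that shifts of this type should be symmetric by nature, and it concluded that the transition state would be central.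

Now to the calculated geometry, beginning with the bond that is made. The optimised saddle point has H6-C4 measuring 1.44 Å at the transition state, against H6-C4 measuring 1.10 Å at the product end of the path. On this distance, the blind forecast of 1.47 Å for H6-C4 at the transition state is 0.03 Å longer than the calculated value and counts as a hit.

The bond that is given up comes next. It starts with H6-C6 measuring 1.10 Å at the reactant end of the path and reaches H6-C6 measuring 1.44 Å at the transition state. The forecast of 1.40 Å for H6-C6 is 0.04 Å shorter than the calculated value and counts as a hit.

How far has each bond come in terms of bond order? A word on terms: by bond order is meant the Wiberg bond order in the IAO basis, by charge the IAO charge, at B3LYP-D3(BJ)/def2-SVP. The calculation finds a bond order of 0.47 for H6-C4 at the transition state and a bond order of 0.45 for H6-C6. In the carbon chain it finds a bond order of 1.32 for C6-C8, a bond order of 1.48 for C8-C7 and a bond order of 1.44 for C7-C2, and at the methylene end there is a bond order of 1.40 for C2-C4. As shares of the whole change, H6-C4 has made 48% of its change in bond order, and H6-C6 has made 52% of its change in bond order. For the pair, the two forming and breaking bonds have made 50% of their change in bond order on average. As to the place of the saddle point on the path, the blind forecast that the transition state would be central holds: the saddle point is central.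

What remains is the energy. The convention is this: what follows is free energy (low modes after Grimme, 1 M) at ωB97M-V/def2-TZVP on geometries from B3LYP-D3(BJ)/def2-SVP in the gas phase wherever nothing else is named, with each barrier counted from the reactant at its lowest located minimum. Across the step the computed structures yield a reaction energy in free energy (low modes after Grimme, 1 M) between the separate, relaxed molecules of the two sides at ωB97M-V/def2-TZVP//B3LYP-D3(BJ)/def2-SVP in the gas phase that comes to -4.2 kcal/mol. To reach the saddle point the molecule has to pass a barrier in free energy (low modes after Grimme, 1 M) above the reactant at its lowest located minimum at ωB97M-V/def2-TZVP//B3LYP-D3(BJ)/def2-SVP in the gas phase that comes to 37.6 kcal/mol. Set against that height, the blind forecast of 34.5 kcal/mol for the barrier in free energy (low modes after Grimme, 1 M) above the reactant at its lowest located minimum at ωB97M-V/def2-TZVP//B3LYP-D3(BJ)/def2-SVP in the gas phase lies 3.1 kcal/mol under the calculated value.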